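`O=C[C:1]([CH:5]=[CH2:7])=[N+:6]=[N-:9]`

C7-N9 is the one bond that has to be made in `O=C[C:1]([CH:5]=[CH2:7])=[N+:6]=[N-:9]>>O=C[C:1]1=[CH:5][CH2:7][N:9]=[N:6]1`, and the drawing breaks none. The step drawn here, read from left to right, is a 1,5-electrocyclisation of a vinyldiazo compound to a 3H-pyrazole. The reactant carries three groups on C1: a formyl group, a vinyl group made up of C5 and its methylene end C7, and the diazo unit, with N6 as the inner, positively charged nitrogen and N9 as the outer, negatively charged one. The chain C7, C5, C1, N6, N9 has C7 and N9 at its two ends. C7-N9 closes that chain into a five-membered ring, neutral at both nitrogens. C7-C5 drops to a single bond, and C5-C1 rises to a double bond. The link between C1 and N6 is drawn double in the reactant and single in the ring. Geometries from B3LYP-D3(BJ)/def2-SVP; on them electronic energies in the gas phase, barriers from the reactant at its lowest located minimum. At B3LYP/def2-SVP this step's barrier is 29.6 kcal/mol, at B3LYP-D3(BJ)/def2-SVP 29.0 kcal/mol: a move by -0.6 kcal/mol. The median move among 99 steps of its class computed alike is -0.3 kcal/mol; eight of ten of those steps lie between -0.7 kcal/mol and 0.0 kcal/mol: this step lies inside that span. At -0.3 kcal/mol the class's median move adds little, so the allowance matters most; on a next step computed alike the B3LYP/def2-SVP barrier and the class's median together estimate the barrier that B3LYP-D3(BJ)/def2-SVP would give, allowance 0.4 kcal/mol: in the class itself that held for eight of ten or more of the steps. Left as they are, this step's two barriers are 0.6 kcal/mol apart; the sum with the median is 29.3 kcal/mol, 0.3 kcal/mol the distance left: within the allowance. This step is itself among the 99 steps counted.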